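On seeing the structures, the forecaster thought of a shift of one carbon across a nitrogen. The drawn reaction is `C=[C:5]([N:1]=[C:9]=O)[CH2:6]N>>C=[C:5]=[N:1][C:9](=O)[CH2:6]N`. In the starting material `C=[C:5]([N:1]=[C:9]=O)[CH2:6]N` the aminomethyl carbon C6 sits on the vinylic carbon C5, and C5 also carries the isocyanate nitrogen N1, which is joined to the isocyanate carbon C9. In `C=[C:5]=[N:1][C:9](=O)[CH2:6]N` the same carbon C6 is attached to C9. The bond C6-C5 breaks and the bond C6-C9 forms, and the reacting atoms C5, N1, C9 and C6 make a ring of four atoms at the saddle point.

The forecaster reasoned that such a migration over a heteroatom would be a difficult process. It reasoned that a single electron pair moves in the sigma framework while the pi system over C5, N1 and C9 would have to rearrange at the same moment. The forecaster argued that the lone pair of the amino group on C6 could support positive character on the migrating carbon, which should ease the climb but could hardly make it easy. On the energy balance, the forecaster judged the isocyanate to be the more comfortable cumulene, so the step was expected to cost energy. From that the forecaster inferred that the transition state should lie late and look like the product. The new bond was expected to be already fairly short, and the old bond was expected to be clearly stretched but still within reach.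

Now to what the calculation finds, starting with the geometry. The old bond begins from a C6-C5 distance of 1.52 Å at the reactant end of the path, and the optimised saddle point has a C6-C5 distance of 2.34 Å at the transition state. For this breaking bond, the forecast of 2.20 Å for C6-C5 is 0.14 Å shorter than the calculated value and counts as a hit. The new bond is headed for a C6-C9 distance of 1.53 Å at the product end of the path, and on the way the saddle point shows a C6-C9 distance of 2.13 Å at the transition state. The forecast of 2.05 Å for C6-C9 is 0.08 Å shorter than the calculated value and counts as a hit. The saddle point carries a single imaginary frequency of 686i cm-1, and C6-C9 makes up 77% of the stretching of the two forming and breaking bonds in the imaginary mode.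

Lengths alone do not say how much bonding is left, and for that a convention is needed: charges are IAO charges and bond orders are Wiberg bond orders in the IAO basis, at B3LYP-D3(BJ)/def2-SVP. By this measure C6-C5 has covered 79% of the way to its product bond order at the transition state, while C6-C9 has covered 38% of the way to its product bond order. Across the pair, the two forming and breaking bonds have made 59% of their change in bond order on average. On where the saddle point sits along the path, the blind forecast that the transition state would be late does not hold: this is a central transition state.

What remains is the height of the climb. A word on the energies: unless something else is named, an energy here is an electronic energy at ωB97M-V/def2-TZVP on geometries from B3LYP-D3(BJ)/def2-SVP in the gas phase, and a barrier is counted from the minimum at the reactant end of the path. The product end comes with a 19.6 kcal/mol reaction energy in electronic energy between the minima at the two ends of the path at ωB97M-V/def2-TZVP//B3LYP-D3(BJ)/def2-SVP in the gas phase. For the migration itself the computed result is a barrier in electronic energy above the minimum at the reactant end of the path at ωB97M-V/def2-TZVP//B3LYP-D3(BJ)/def2-SVP in the gas phase that comes to 94.2 kcal/mol. Set against this number, the blind forecast of 48.0 kcal/mol for the barrier in electronic energy above the minimum at the reactant end of the path at ωB97M-V/def2-TZVP//B3LYP-D3(BJ)/def2-SVP in the gas phase lies 46.2 kcal/mol under the calculated value.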